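`[CH:9]#[CH:6].CN(O)[NH:8][NH2:2]`

The two carbons of the triple bond, C6 and C9, carry nothing but hydrogen. In the other molecule N8 carries H8 and, next to it, a further nitrogen that bears a methyl group and a hydroxyl group. The neighbour N2 carries H2 and one more hydrogen. The reaction as drawn is `[CH:9]#[CH:6].CN(O)[NH:8][NH2:2]>>[CH2:9]=[CH2:6].[H]/[N:2]=[N:8]\N(C)O`.

Which bonds have to change? Two hydrogens pass from the nitrogen pair to the carbon pair, H8 to C6 and H2 to C9. C6-H8 and C9-H2 form, while N8-H8 and N2-H2 break. C6-C9 drops to a double bond and N8-N2 rises to a double bond. At the saddle point the reacting atoms form a ring of six atoms.

Where do the structures come from? The saddle point and the minima on both sides were optimised at B3LYP-D3(BJ)/def2-SVP, and each other level named here is a single point on those structures.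

How high is the barrier at the level of the optimisation? The level is B3LYP-D3(BJ)/def2-SVP in the gas phase and the energies are given in electronic energy, unless something else is named; a barrier is counted from the separated molecules. The calculation finds a barrier in electronic energy above the separated molecules at B3LYP-D3(BJ)/def2-SVP in the gas phase that comes to 33.8 kcal/mol. For the whole step it has a reaction energy in electronic energy between the separate, relaxed molecules of the two sides at B3LYP-D3(BJ)/def2-SVP in the gas phase that comes to -33.1 kcal/mol.

What happens to these two numbers once the dispersion term is taken out? The single points yield a barrier in electronic energy above the separated molecules at B3LYP/def2-SVP//B3LYP-D3(BJ)/def2-SVP in the gas phase that comes to 38.4 kcal/mol. Beside it stands a reaction energy in electronic energy between the separate, relaxed molecules of the two sides at B3LYP/def2-SVP//B3LYP-D3(BJ)/def2-SVP in the gas phase that comes to -33.1 kcal/mol. At B3LYP-D3(BJ)/def2-SVP, in electronic energy, the D3(BJ) dispersion term lowers the barrier, counted from the separated molecules, by 4.7 kcal/mol.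

And what comes out at ωB97M-V/def2-TZVP, where the functional and the basis set both differ? The single points here yield a barrier in electronic energy above the separated molecules at ωB97M-V/def2-TZVP//B3LYP-D3(BJ)/def2-SVP in the gas phase that comes to 46.5 kcal/mol. For the whole step they have a reaction energy in electronic energy between the separate, relaxed molecules of the two sides at ωB97M-V/def2-TZVP//B3LYP-D3(BJ)/def2-SVP in the gas phase that comes to -26.5 kcal/mol. Going from B3LYP-D3(BJ)/def2-SVP to ωB97M-V/def2-TZVP//B3LYP-D3(BJ)/def2-SVP, in electronic energy in the gas phase, raises the barrier, counted from the separated molecules, by 12.8 kcal/mol.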